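Student: How high is the barrier when propylamine hands two hydrogens to acetamide, and how near did a forecast from the structures alone come?

Tutor: Begin with what the forecaster could see, and what not. It had the drawn structures, the list of bonds that change, and the name of the method and the medium. It had no energy, no length and no bond order from the calculation.

The reactants are `C[C:6](N)=[O:5]` and `C[CH2:3][CH2:9]N`. The products are `C/[CH:3]=[CH:9]/N` and `C[CH:6](N)[OH:5]`. Anyone can read the changes off these drawings. C6-H3 forms and O5-H9 forms, while H3-C3 breaks and H9-C9 breaks. Between C9 and C3 the products show a double bond where the reactant has a single one, and the carbonyl group of the amide has become a single carbon-oxygen bond that carries a hydroxyl hydrogen. The six reacting atoms, C3, H3, C6, O5, H9 and C9, form a ring at the transition state.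

Now the forecast. The forecaster reasoned that the nitrogen lone pair of the amide stabilises the carbonyl group, so that C6 should be a poor acceptor of a hydrogen with its electron pair. It thought the saturated carbon-hydrogen bonds of the alkyl chain would be reluctant to break. The forecaster judged that what the products offer in return would not compensate for these losses. From that imbalance it inferred that the transition state should be late. A late transition state, the forecaster argued, would have the two breaking bonds substantially stretched and the two forming bonds rather short. On the barrier, the forecaster thought that moving two hydrogens at once would add a cost of its own, with a transient build-up of charge on the amide framework, and it expected a very high barrier.

Next comes what the calculation gives, geometry before energy. The ring at the saddle point shows lengths of 1.30 Å for C6-H3 and 1.23 Å for O5-H9 and 1.42 Å for H3-C3 and 1.37 Å for H9-C9 at the transition state. To say how far each bond has changed we need a scale: by bond order is meant the Wiberg bond order in the IAO basis, by charge the IAO charge, at B3LYP-D3(BJ)/def2-SVP on the data set's geometries. On the two forming bonds: C6-H3 stands at 56% of its change in bond order at the transition state, and O5-H9 stands at 52% of its change in bond order. On the two breaking bonds: H3-C3 stands at 57% of its change in bond order, and H9-C9 stands at 55% of its change in bond order. For the four as a group, the four forming and breaking bonds have made 55% of their change in bond order on average. The two bonds of the frame show a bond order of 1.30 for C9-C3 and a bond order of 1.23 for C6-O5. As for charge on the two hydrogens, the calculation gives a charge of 0.10 e on H3 and a charge of 0.24 e on H9.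

Now your question about height. A word on convention: what follows is electronic energy at B3LYP-D3/TZVP in the gas phase wherever nothing else is named, with each barrier counted from the separate reactants, each as the data set optimised it on its own. The RGD1 data set reports no path followed from this saddle point at a DFT level; it assigned the saddle point to this reaction with a trained classifier; the energies, at B3LYP-D3/TZVP, are the set's own, and the bond orders and charges are ours, at B3LYP-D3(BJ)/def2-SVP on the set's geometries. For the forward direction the calculation gives a 63.9 kcal/mol barrier in electronic energy at B3LYP-D3/TZVP in the gas phase (above the separate reactants, each as the data set optimised it on its own). Between the two sides it gives a reaction energy in electronic energy at B3LYP-D3/TZVP in the gas phase (between the molecules of the two sides, each as the data set optimised it on its own) that comes to 25.1 kcal/mol. For the way back it gives a reverse barrier in electronic energy at B3LYP-D3/TZVP in the gas phase (above the separate products, each as the data set optimised it on its own) that comes to 38.8 kcal/mol.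

That leaves the verdicts, item by item. On the barrier: the blind forecast of 65.0 kcal/mol for the barrier in electronic energy at B3LYP-D3/TZVP in the gas phase (above the separate reactants, each as the data set optimised it on its own) was 1.1 kcal/mol too high, which counts as a hit. On the new bond to the carbonyl carbon: the blind forecast of 1.30 Å for C6-H3 at the transition state was exactly right, which counts as a hit. On the breaking bond next to the amino group: the forecast of 1.42 Å for H9-C9 was 0.05 Å too long, which counts as a hit. On the position of the transition state: the blind forecast that the transition state would be late does not hold: the saddle point is central.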